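`C[C:2](=[CH2:5])[CH2:7][O:4][S@:3](=O)c1cccc(C#N)c1`

I begin with the ring of five reacting atoms: S3, O4, C7, C2 and C5. I follow those atoms and nothing else for now. Here is the step as drawn: `C[C:2](=[CH2:5])[CH2:7][O:4][S@:3](=O)c1cccc(C#N)c1>>C[C:2]([CH2:5][S:3](=O)(c1cccc(C#N)c1)=[O:4])=[CH2:7]`. As drawn, from left to right, this step is a [2,3] rearrangement of an allyl sulfinate to an allyl sulfone.

Now I read the drawing. O4 joins S3 to C7. C7 is bonded to C2, and C2 carries a methyl group and a double bond to the methylene end C5. S3 also holds a second oxygen and a benzene ring with a cyano group. In the product, S3 is bonded to C5 and O4 has left C7. So C5-S3 forms and C7-O4 breaks. C5-C2 drops to a single bond, C2-C7 rises to a double bond, and O4-S3 gains double-bond character.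

That is the bookkeeping. Now the open questions. Do the bonds change in one stage or in two? Along the path the bonds change in one stage. How long are C5-S3 and C7-O4 at the saddle point? The optimised structure has 2.53 Å for C5-S3 and 2.09 Å for C7-O4 at the transition state. I set that beside the ends of the path, with C7-O4 at 1.44 Å at the reactant end of the path and C5-S3 at 1.83 Å at the product end of the path.

Lengths are in hand. Now bond orders. Bond orders are Wiberg bond orders in the IAO basis and charges are IAO charges, at B3LYP-D3(BJ)/def2-SVP. Which of the two bonds has come further? C7-O4 stands at 64% of its change in bond order at the transition state, and C5-S3 stands at 29% of its change in bond order. Along the path C5-S3 lags behind C7-O4. What about the two carbon-carbon bonds of the allyl unit? I find C5-C2 with a bond order of 1.48 at the transition state and C2-C7 with a bond order of 1.41. And where does the saddle point lie between the two ends? The two forming and breaking bonds have made 46% of their change in bond order on average, and the transition state is central.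

What happens to the charge on the two heteroatoms of the ring? The oxygen carries a charge of -0.57 e on O4 at the reactant end of the path, then a charge of -0.75 e on O4 at the transition state. The sulfur carries a charge of 1.24 e on S3 at the reactant end of the path, then a charge of 1.45 e on S3 at the transition state.

I turn to the energy. Here the level is ωB97M-V/def2-TZVP//B3LYP-D3(BJ)/def2-SVP in the gas phase, energies are told in electronic energy with zero-point energy and a barrier is measured from the minimum at the reactant end of the path, save where something else is named. How high is the climb? The step costs a barrier that comes to 34.9 kcal/mol in electronic energy with zero-point energy above the minimum at the reactant end of the path at ωB97M-V/def2-TZVP//B3LYP-D3(BJ)/def2-SVP in the gas phase. Where does the step end? The sulfone closes the path with a reaction energy that comes to -11.1 kcal/mol in electronic energy with zero-point energy between the minima at the two ends of the path at ωB97M-V/def2-TZVP//B3LYP-D3(BJ)/def2-SVP in the gas phase.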